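`CCO[C:7]1=[CH:6][CH:8]=[CH:5][C:1](C)(C)[S:9]1>>CCO[C:7](/[CH:6]=[CH:8]\[CH:5]=[C:1](C)C)=[S:9]`

`C[C:1]1(C)[CH:5]=[CH:8][CH:6]=[C:7](c2ccncc2)[S:9]1>>C[C:1](C)=[CH:5]/[CH:8]=[CH:6]\[C:7](c1ccncc1)=[S:9]`

The two reactions shown share their class: either one, taken from left to right as drawn, is a six-electron ring opening of a 2H-thiopyran, in which the bond from sulfur to the saturated ring carbon breaks, to an open-chain thiocarbonyl compound with a cis middle double bond.

The single change between the two structures is one group: an ethoxy group, bound through its oxygen, in the ethoxy member, and a 4-pyridyl ring, bound through a ring carbon, in the 4-pyridyl member. On the left-hand side of each reaction stands a six-membered ring with one sulfur atom and two carbon-carbon double bonds. In that ring, S9 is bonded to C7 and to C1, the saturated carbon that bears two methyl groups. On the right-hand side stands an open chain with sulfur at one end and the two methyl groups on the carbon at the other. The same bonds change in both members. S9-C1 breaks, and the ring is gone. S9-C7 rises to a double bond, the thiocarbonyl group of the product. C6-C7 drops to a single bond, and C5-C8 drops to a single bond. C8-C6 rises to a double bond, and C1-C5 rises to a double bond. On both sides the changed group sits directly on C7, one of the atoms whose bonds change.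

Reactants and products keep the structures optimised at B3LYP-D3(BJ)/def2-SVP, at whichever level their energy is computed; only the level changes; the reaction energies stay electronic and in the gas phase; one definition serves both members: right-hand side less left-hand side, taken between the reactant and the product, each at its lowest located minimum; two reaction energies within 1.0 kcal/mol of each other are too close to call; otherwise the more negative one is named as the lower. For the reaction energy at B3LYP-D3(BJ)/def2-SVP the calculation returns -1.3 kcal/mol for the ethoxy member and 12.8 kcal/mol for the 4-pyridyl member, so that the ethoxy member lies 14.1 kcal/mol lower. The ethoxy member has a reaction energy of -0.9 kcal/mol at B3LYP-D3(BJ)/def2-TZVP, the 4-pyridyl member one of 12.7 kcal/mol: the ethoxy member is lower in reaction energy by 13.6 kcal/mol. The 4-pyridyl member's reaction energy less the ethoxy member's equals the energy of an exchange on paper, in which the 4-pyridyl member's reaction runs forwards and the ethoxy member's backwards. Putting B3LYP-D3(BJ)/def2-TZVP in place of B3LYP-D3(BJ)/def2-SVP shifts the ethoxy member's reaction energy by +0.4 kcal/mol and the 4-pyridyl member's by -0.1 kcal/mol; with its sign, the difference is +14.1 kcal/mol before and +13.6 kcal/mol after the change, 0.5 kcal/mol apart. The count for this class covers 263 pairs built from 242 reactions: signs aside, the median is 0.6 kcal/mol for a reaction energy's shift and 0.4 kcal/mol for a difference's change, and 0.7 kcal/mol bounds the change in eight pairs out of ten; ranking is possible at B3LYP-D3(BJ)/def2-SVP for 222 pairs: at B3LYP-D3(BJ)/def2-TZVP the ranking comes out the same in 216, opposite in none, too close to call in 6; that count includes this pair. If a further pair from the class is to be judged, estimate the difference at B3LYP-D3(BJ)/def2-TZVP by the one at B3LYP-D3(BJ)/def2-SVP; eight times out of ten the two lie within 0.7 kcal/mol; the ranking is kept in 216 of 222 ranked pairs; one reaction energy alone shifts by 0.6 kcal/mol in the median, more than the 0.4 kcal/mol of a difference but short of double; whether either level is right in itself, these counts do not say. The rule, applied to this pair, misses by 0.5 kcal/mol, within the 0.7 kcal/mol allowed; at B3LYP-D3(BJ)/def2-SVP as at B3LYP-D3(BJ)/def2-TZVP, the lower reaction energy belongs to the ethoxy member.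

How often such an estimate holds was counted on some computed cases of the class; for further cases it may hold less often.

With the geometries unchanged, a better level, ωB97M-V/def2-TZVP, gives reaction energies of +5.5 kcal/mol for the ethoxy member and +19.4 kcal/mol for the 4-pyridyl member. In electronic energy the step for the ethoxy member is therefore uphill, not downhill.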